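Take the structures as drawn, before anything else: `C=C[N:3]=[N+:8]=[N-:5].CN(C)[C:7]#[C:2]C>>C=C[n:3]1[n:8][n:5][c:7](N(C)C)[c:2]1C`. What sits on the reacting atoms? N3 of the azide carries a vinyl group, N8 stands in the middle of the chain, and N5 is the bare end of it. C2 and C7 are joined by the triple bond; C2 carries a methyl group and C7 a dimethylamino group. Which atoms have to meet? N3-C2 forms and N5-C7 forms, so the azide chain and the two alkyne carbons close up. The product holds a ring of five atoms, with the vinyl group on one nitrogen.

As drawn, from left to right, this step is a 1,3-dipolar cycloaddition of an azide to an alkyne.

What should such a pair cost? The forecaster reasoned that the dimethylamino group would push electrons into the triple bond. It reasoned that the azide would act as the electron-poor partner. Such a match should bring the barrier beneath that of a plain azide and a plain alkyne. The forecaster expected the vinyl group to activate the azide only slightly, so the drop should stop short of a very low barrier. The forecaster also expected a large release of energy as the triple bond and the linear azide give way to the ring.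

What has to be fixed before any number means something? Here the level is ωB97M-V/def2-TZVP//B3LYP-D3(BJ)/def2-SVP in the gas phase, energies are told in electronic energy and a barrier is measured from the complex of the two partners, save where something else is named. On that footing the calculation finds a 28.4 kcal/mol barrier at ωB97M-V/def2-TZVP//B3LYP-D3(BJ)/def2-SVP in the gas phase, in electronic energy, above the complex of the two partners. The blind forecast of 17.5 kcal/mol for the barrier in electronic energy above the complex of the two partners at ωB97M-V/def2-TZVP//B3LYP-D3(BJ)/def2-SVP in the gas phase proved 10.9 kcal/mol too low.

Is that bare electronic figure the one to trust, though? Counting zero-point energy brings a 28.3 kcal/mol barrier at ωB97M-V/def2-TZVP//B3LYP-D3(BJ)/def2-SVP in the gas phase, in electronic energy with zero-point energy, above the complex of the two partners. Enthalpy comes next, with a 27.3 kcal/mol barrier at ωB97M-V/def2-TZVP//B3LYP-D3(BJ)/def2-SVP in the gas phase, in enthalpy, above the complex of the two partners. Free energy answers with a 30.1 kcal/mol barrier at ωB97M-V/def2-TZVP//B3LYP-D3(BJ)/def2-SVP in the gas phase, in free energy (harmonic, 1 atm), above the complex of the two partners.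

That last figure treats every soft vibration as a harmonic one, and a sceptic may ask what happens if it does not. The treatment of low modes after Grimme gives each vibration an entropy between that of a harmonic oscillator and that of a free rotor, closer to the rotor the softer the vibration, while zero-point energy and enthalpy stay harmonic. So treated, the saddle point stands at a 29.6 kcal/mol barrier at ωB97M-V/def2-TZVP//B3LYP-D3(BJ)/def2-SVP in the gas phase, in free energy (low modes after Grimme, 1 atm), above the complex of the two partners.

What of the standard state? Here the calculation has a 30.1 kcal/mol barrier at ωB97M-V/def2-TZVP//B3LYP-D3(BJ)/def2-SVP in the gas phase, in free energy (harmonic, 1 M), above the complex of the two partners, and beside it a 29.6 kcal/mol barrier at ωB97M-V/def2-TZVP//B3LYP-D3(BJ)/def2-SVP in the gas phase, in free energy (low modes after Grimme, 1 M), above the complex of the two partners.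

Where does the step lead once the ring has closed? One level gives a reaction energy of -65.9 kcal/mol at B3LYP-D3(BJ)/def2-SVP in the gas phase, in electronic energy, between the minima at the two ends of the path. The other gives a reaction energy of -69.5 kcal/mol at ωB97M-V/def2-TZVP//B3LYP-D3(BJ)/def2-SVP in the gas phase, in electronic energy, between the minima at the two ends of the path. The blind forecast of -66.0 kcal/mol for the reaction energy in electronic energy between the minima at the two ends of the path at ωB97M-V/def2-TZVP//B3LYP-D3(BJ)/def2-SVP in the gas phase proved 3.5 kcal/mol too high.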